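Start with what the drawing puts on the reacting atoms: `c1cncc([S@@:3]([S:7][CH3:8])=[O:9])c1>>[CH2:8]=[S:7].c1cncc([S:3][OH:9])c1`. What does S3 carry? Three groups: a pyridine ring, bound through a ring carbon meta to the ring nitrogen; the oxygen O9, on a double bond; and S7, on a single bond. The drawing also fixes the configuration at S3. And what lies beyond S7? A methyl group, whose carbon is C8 and whose three hydrogens include the named H8. No formal charge appears on either side of the arrow. As drawn, from left to right, this step is a syn elimination of a thiosulfinate over five centres, giving a thiocarbonyl compound and a sulfenic acid. Which bonds change? H8-C8 breaks, H8-O9 forms, and S7-S3 breaks, and one molecule gives two. What is new in the products? C8-S7 rises to a double bond, giving thioformaldehyde, in which S7 bears C8 alone. In the sulfenic acid, O9 bears the former H8 and stands on S3 through a single bond, and S3 bears O9 and the ring.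

The two barriers told here count from the reactant at its lowest located minimum; in this class one molecule passes through the saddle point; all at B3LYP-D3(BJ)/def2-SVP in the gas phase, the geometries and harmonic frequencies too. A barrier with zero-point energy is the electronic barrier plus the change in the energy that vibrations retain at absolute zero. This step's barrier: 18.0 kcal/mol in electronic energy, 14.5 kcal/mol with zero-point energy; the correction is -3.5 kcal/mol. 96 of this class's steps give a median correction of -3.5 kcal/mol; their middle four fifths span -3.9 kcal/mol to -3.3 kcal/mol; the step told here lies inside that range. An estimate for a further step of the class: its electronic barrier with 3.5 kcal/mol taken off, give or take 0.4 kcal/mol; at least four counted steps in five bear that out. Checked on this step itself: 14.5 kcal/mol from the rule, 14.5 kcal/mol from the calculation, a distance of 0.0 kcal/mol, inside the margin. The def2-SVP basis is too small for the bonds of oxidised sulfur. On the same geometries the more reliable ωB97M-V/def2-TZVP gives this step an electronic barrier of 29.8 kcal/mol.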